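Which groups sit on the reacting atoms of `[H]/N=[C:3](/C)[NH:7][C:8](=O)[OH:5]>>[H]/N=[C:3](/C)[OH:5].O=[C:8]=[NH:7]`? C3 carries a methyl group and a doubly bonded nitrogen with its hydrogen, and it is joined to N7. N7 carries one hydrogen and links C3 to C8. C8 carries a carbonyl oxygen and the hydroxyl oxygen O5, and O5 carries its own hydrogen. Steps of two public data sets, computed anew, with the same pattern of forming, breaking and order-changing bonds between the same elements make up its class.

What is the reactant? The molecule `[H]/N=[C:3](/C)[NH:7][C:8](=O)[OH:5]` is an acetamidine whose nitrogen N7 holds a carboxyl group, and N7, C8 and the two oxygens on C8 make up a carbamic acid unit.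

Which bonds change? Two bonds break and one forms. C3-O5 is the new bond. N7-C3 breaks, and C8-O5 breaks. N7-C8 rises to a double bond.

Which atoms make up the saddle point's ring? At the saddle point the reacting atoms C3, N7, C8 and O5 form a ring of four atoms.

Which atoms keep what they hold? O5 keeps its hydrogen and N7 keeps its hydrogen. The methyl group and the doubly bonded nitrogen stay on C3, and the carbonyl oxygen stays on C8.

What comes out of the step? The single reactant gives two molecules. One product, `[H]/N=[C:3](/C)[OH:5]`, is an imidic acid, with O5 now on C3 as its hydroxyl oxygen. The other product, `[NH:7]=[C:8]=O`, is isocyanic acid, with C8 now a carbon between two double bonds.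

Geometries from B3LYP-D3(BJ)/def2-SVP; on them electronic energies in the gas phase, barriers from the minimum at the reactant end of the path. From M06-2X/def2-TZVP to ωB97M-V/def2-TZVP this step's barrier goes from 71.3 kcal/mol to 69.1 kcal/mol: by -2.2 kcal/mol. Over 143 steps of the class, computed alike, that change has a median of -3.2 kcal/mol; its middle eight tenths run from -3.8 kcal/mol to -2.0 kcal/mol: this step lies inside that span. A next step of this class computed alike: its barrier at M06-2X/def2-TZVP plus the class's median, give or take 1.2 kcal/mol, is what to expect at ωB97M-V/def2-TZVP: it held in eight of ten or more of these steps. On this step itself 71.3 kcal/mol with the median added gives 68.1 kcal/mol, 1.0 kcal/mol from the 69.1 kcal/mol at ωB97M-V/def2-TZVP: within that allowance; without the median added the miss is 2.2 kcal/mol; this step is itself among the 143 steps counted.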